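`[CH:4]#[N+:6][O-:9].CC/[CH:1]=[CH:5]/C=O`

Two bonds have to be made here, C4-C1 and O9-C5. No bond breaks outright, but C4-N6 drops from a triple to a double bond, and C1-C5 drops to a single bond.

The molecule that brings C4 is `[CH:4]#[N+:6][O-:9]`, an unbranched chain of three heavy atoms. C4 carries one hydrogen and no other group. N6 stands in the middle with the formal positive charge, and O9 stands at the far end with the formal negative charge. The two ends of this chain, C4 and O9, are the atoms that take up the new bonds.

The other molecule is `CC/[CH:1]=[CH:5]/C=O`, an aldehyde of five carbons with a carbon-carbon double bond between C1 and C5. C5 is the alkene carbon next to the aldehyde group, and it carries that group and one hydrogen. C1, at the other end of the double bond, carries an ethyl group and one hydrogen. The ethyl group and the aldehyde group stand on opposite sides of the double bond.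

The product is `CC[C@@H:1]1[CH:4]=[N:6][O:9][C@H:5]1C=O`, a ring of five atoms: C1, C4, N6, O9 and C5, in that order, and back to C1. No atom leaves, so every atom of both molecules is in this ring or on it. C4 keeps its hydrogen and is now the carbon of the ring's carbon-nitrogen double bond. O9 sits in the ring between N6 and C5. The ethyl group stays on C1, and the aldehyde group stays on C5, so these two groups end up on neighbouring ring carbons. The carbon with the aldehyde group is the ring carbon attached to oxygen, and the carbon with the ethyl group is attached to C4. Both C1 and C5 are drawn as stereocentres in the product.

For this reaction's class there is a card, counted over 40 reactions that we computed ourselves; as drawn, each is a 1,3-dipolar cycloaddition of a nitrile oxide to an alkene, and each has a path that joins its two ends; all of them pair a nitrile oxide with an (E)-1,2-disubstituted alkene, come from parent structures in which the group on the nitrile oxide's carbon and the (E) group on the beta carbon of the enal are varied, and have 9 to 11 non-hydrogen atoms in all. Energies are electronic energies at ωB97M-V/def2-TZVP//B3LYP-D3(BJ)/def2-SVP in the gas phase; a barrier counts from the separated molecules. The card's barriers have a median of 11.9 kcal/mol; eight of ten lie between 8.7 kcal/mol and 16.8 kcal/mol. Tried on its own members, each left out in turn, the median of the others misses the calculated barrier by 2.6 kcal/mol on the mean; 45% of these estimates lie within two kcal/mol. This reaction's own estimate, made without it, is 11.8 kcal/mol. Its calculated barrier is 14.5 kcal/mol. That lies inside the span of the card's middle eight tenths. At 2.7 kcal/mol too low, the estimate's miss is about as large as the card's mean error of 2.6 kcal/mol. At the saddle point, C4-C1: between 2.07 Å and 2.26 Å in eight of ten of the card's reactions, 2.17 Å by the card's estimate, 2.12 Å in the calculation; O9-C5: between 2.21 Å and 2.47 Å in eight of ten of the card's reactions, 2.35 Å by the card's estimate, 2.47 Å in the calculation. By how far its bonds have changed, this is an early transition state.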